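Two bonds to make and one to break in `C[C-:9](O)/[NH+:7]=[CH:8]\N.C[CH3:4]>>C[C:9](O)([NH:7][CH2:8]N)[CH2:4]C`: C9-C4 forms, C8-H4 forms, C4-H4 breaks. C8-N7 drops to a single bond. I take the partners one at a time. The one with nitrogen is `C[C-:9](O)/[NH+:7]=[CH:8]\N`. C9 carries a methyl group, a hydroxyl group and the formal negative charge. N7 carries the formal positive charge and one hydrogen. It is joined to C9 and, by the double bond, to C8. C8 carries an amino group and one hydrogen. The other partner is `C[CH3:4]`, ethane. C4 is one of its two carbons, and H4 is a hydrogen on it.

Now the tally, atom by atom. C9 has three heavy neighbours: the methyl carbon, the oxygen and N7. It takes C4 as its fourth. C8 takes H4 as its second hydrogen. C4 trades H4 for C9. N7 keeps its hydrogen and stays joined to both C9 and C8. Both formal charges are gone in `CCC(C)(O)NCN`. One product carries all the atoms.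

I need my yardsticks now. Unless something else is named, an energy here is an electronic energy at B3LYP-D3(BJ)/def2-SVP in the gas phase, and a barrier is counted from the complex of the two partners. Also, by bond order is meant the Wiberg bond order in the IAO basis, by charge the IAO charge. Along the path the bonds change in one stage.

Where does the transition state lie? The transition state lies at 33% of the stretch of the path in which the bonds change. How high is the climb to it? The calculation gives a 35.3 kcal/mol barrier in electronic energy above the complex of the two partners at B3LYP-D3(BJ)/def2-SVP in the gas phase. Beside it stands a 35.8 kcal/mol barrier in electronic energy above the complex of the two partners at ωB97M-V/def2-TZVP//B3LYP-D3(BJ)/def2-SVP in the gas phase.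

Where do C9, C8 and H4 stand at that point? At 33% of the stretch of the path in which the bonds change the electronic energy at B3LYP-D3(BJ)/def2-SVP in the gas phase is 35.3 kcal/mol above the complex of the two partners, with C9-C4 at 2.59 Å (bond order 0.29), C8-H4 at 1.36 Å (0.50), C4-H4 at 1.45 Å (0.45). Which of the two new bonds has come further there, C9-C4 or C8-H4? At the transition state, C8-H4 is further along than C9-C4. How far have the bond changes come overall? Judged by how far the bond changes have come, the transition state is central.

Past the transition state I look at H4 and at C9 again. At 73% of the stretch of the path in which the bonds change the electronic energy at B3LYP-D3(BJ)/def2-SVP in the gas phase is 10.4 kcal/mol above the complex of the two partners, with C9-C4 at 2.28 Å (bond order 0.71), C8-H4 at 1.10 Å (0.90), C4-H4 at 2.08 Å (0.03). At 73% of that stretch the path is not yet at its end: the energy there lies 54.5 kcal/mol above the minimum at the product end of the path. Over the whole step the calculation finds a -44.1 kcal/mol reaction energy in electronic energy between the minima at the two ends of the path at B3LYP-D3(BJ)/def2-SVP in the gas phase. With the geometries unchanged, a better level, ωB97M-V/def2-TZVP, gives this step a reaction energy of -54.9 kcal/mol.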